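`C#C[C@@:3](C)(O)[C:7]#[N:5]`

Two bonds change in this step: C3-C7 breaks and C3-N5 forms, so that the nitrile `C#C[C@@:3](C)(O)[C:7]#[N:5]` becomes the isonitrile `C#C[C@@:3](C)(O)[N+:5]#[C-:7]`. The triple bond between C7 and N5 is drawn the same on both sides, and the three reacting atoms make up a ring of three at the transition state. C3 is a fully substituted carbon that bears a methyl group, a hydroxyl group and an ethynyl group beside the migrating cyano group.

From the structures alone, the forecaster reasoned as follows. The cyano unit should slide sideways while C3 bridges both of its ends, and it should behave like an anion during the shift, which would leave cation-like character on C3. The lone pair of the hydroxyl group and the neighbouring alkyne were expected to stabilise that character and to pull the barrier below what a plain alkyl nitrile would need, though it should remain very high. Both reacting distances were expected to lie well beyond normal single bonds, with the contact to nitrogen slightly the shorter of the two, and the new bond to nitrogen was expected to be the more advanced one.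

What does the saddle point look like at B3LYP-D3(BJ)/def2-SVP in the gas phase? The optimised geometry shows C3-N5 at 2.23 Å and C3-C7 at 2.12 Å at the transition state. For the new bond, the forecast of 1.88 Å for C3-N5 came out 0.35 Å too short. For the old bond, the forecast of 1.92 Å for C3-C7 came out 0.20 Å too short. Do the charges show the expected polarisation? On the bridging carbon the calculation gives an IAO charge of 0.22 e on C3 at the reactant end of the path and an IAO charge of 0.38 e on C3 at the transition state. The bond orders speak to the progress of each bond: C3-N5 has come 23% of the way from its reactant to its product Wiberg bond order, and C3-C7 has come 68% of the way from its reactant to its product Wiberg bond order. On the two bonds side by side, the blind forecast that C3-N5 would be further along than C3-C7 at the transition state has the numbers leaning against it: they put the breaking of C3-C7 ahead, though not by enough on every measure for a firm call. As for its place along the path, the transition state is central. The cost of reaching this point comes out at this level as a barrier of 53.6 kcal/mol in electronic energy above the minimum at the reactant end of the path, and the step ends with a reaction energy of 15.4 kcal/mol in electronic energy. On the height, the forecast of 50.0 kcal/mol for the barrier in electronic energy came out 3.6 kcal/mol too low.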